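In `CC[C:8]1=[CH:6][CH2:4][S:2](=O)(=O)[C@@H:1]1c1ccccc1>>CC/[C:8]([CH:6]=[CH2:4])=[CH:1]/c1ccccc1.O=[S:2]=O`, two bonds have to break, C4-S2 and C1-S2; two have to become double bonds, C4-C6 and C8-C1; and C6-C8 has to become a single bond. As drawn, from left to right, this step is a cheletropic loss of sulfur dioxide from a 3-sulfolene to a diene. The reactant is a five-membered ring of C1, S2, C4, C6 and C8, with its one ring double bond between C6 and C8. S2 is bonded to the ring carbons C1 and C4 and bears two oxygen atoms, each drawn with a double bond. C4 is a methylene group between S2 and C6. C6 bears one hydrogen. C8 bears an ethyl group and no hydrogen, and it is bonded to C1. C1 is the one stereocentre of the reactant: it bears one hydrogen and a phenyl group, and its two ring bonds run to S2 and C8. No atom carries a formal charge. The two bonds that break both end at S2, so the ring opens on both sides of that atom. C4-C6 rises to a double bond. C8-C1 rises to a double bond. C6-C8 drops to a single bond. No hydrogen changes its place, and no bond of the ethyl or the phenyl group is among those that change. S2 keeps its two oxygen atoms and stands free as sulfur dioxide, `O=S=O`. The organic product is the open-chain diene `[CH2:4]=[CH:6]/[C:8](=[CH:1]\c1ccccc1)CC`, with a terminal methylene at C4 and with C1 now a doubly bonded carbon in place of a stereocentre. As drawn, the phenyl group and C6 lie on the same side of the new double bond at C1, and the ethyl group lies on the other side. Both barriers count from the reactant at its lowest located minimum, at B3LYP-D3(BJ)/def2-SVP in the gas phase, with geometries and harmonic frequencies of that level; in this class one molecule passes through the saddle point. The energy that vibrations keep at absolute zero, the zero-point energy, differs between starting point and saddle point: that difference is added. The barrier goes from 20.7 kcal/mol in electronic energy to 18.5 kcal/mol with zero-point energy: by -2.2 kcal/mol. 488 reactions counted for the class: a median correction of -2.0 kcal/mol, four in five between -2.2 kcal/mol and -1.7 kcal/mol. A margin of 0.3 kcal/mol around the electronic barrier less 2.0 kcal/mol took in at least four in five of these reactions: keep it for a further reaction. 20.7 kcal/mol less 2.0 kcal/mol leaves 18.7 kcal/mol; computed: 18.5 kcal/mol; the gap, 0.2 kcal/mol, lies inside the margin. On the same geometries the more reliable ωB97M-V/def2-TZVP gives this step an electronic barrier of 36.4 kcal/mol.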